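The forecaster saw the drawn structures, the bonds that change, the level, the medium and what was asked; it saw no number of the calculation. The step as drawn is `Cl/[CH:6]=[CH:5]/[CH:2]=[CH:9]/CCC/[CH:7]=[CH:4]/Cl>>Cl[C@@H:6]1[CH:5]=[CH:2][C@@H:9]2CCC[C@@H:7]2[C@H:4]1Cl`. As drawn, from left to right, this step is an intramolecular Diels-Alder reaction. C6, C5, C2 and C9 make up a conjugated diene, and C6 carries a chlorine. C7 and C4 make up a separate double bond, and C4 carries the second chlorine. Three methylene groups link C9 to C7. Two bonds form, C6-C4 and C9-C7. C5-C2 rises to a double bond, while C6-C5, C2-C9 and C4-C7 each drop to a single bond. The product as drawn holds a six-membered ring fused to a five-membered ring. Three things have to be known: how long each new contact is at the saddle point, where that saddle point lies between reactant and product, and how high the climb is.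

The forecaster reasoned that the short tether would pull C9 and C7 together. It reasoned that the chlorines would push C6 and C4 apart. C9-C7 should therefore be clearly shorter than C6-C4 at the transition state. The forecaster pictured both forming bonds still long there and the pi system only partly rehybridized. The transition state should then be central, midway between reactant and product. The forecaster judged that the tether would ease the climb. It reasoned that the poor electronic match of the chlorinated alkene with the chlorinated diene would keep the barrier above the easy cases.

Is the structure in the calculation a genuine saddle point? It has a single imaginary frequency of 522i cm-1. How long is the contact between the two chlorine-bearing carbons? The optimised structure has C6-C4 measuring 2.26 Å at the transition state. The forecast of 2.40 Å for C6-C4 turned out 0.14 Å too long, which counts as a hit. And the contact that closes the tether's ring? The geometry shows C9-C7 measuring 2.22 Å. The forecast of 2.15 Å for C9-C7 turned out 0.07 Å too short, which counts as a hit. What do those distances have to be read against? The path ends with C6-C4 measuring 1.52 Å at the product end of the path and C9-C7 measuring 1.55 Å.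

The next numbers need a definition. Charges are IAO charges and bond orders are Wiberg bond orders in the IAO basis, at B3LYP-D3(BJ)/def2-SVP. How much bond is present at the saddle point? The new contacts carry a bond order of 0.35 for C6-C4 at the transition state and a bond order of 0.36 for C9-C7. In the diene the same structure has a bond order of 1.40 for C5-C2, a bond order of 1.46 for C6-C5 and a bond order of 1.45 for C2-C9. The alkene bond has a bond order of 1.48 for C4-C7. What does the path do between its ends? Along the path the bonds change in one stage, and along the path C9-C7 and C6-C4 change together. How far have the forming bonds come? Set against the product, C6-C4 has covered 35% of the way to its product bond order at the transition state, and C9-C7 has covered 37% of the way to its product bond order. On average the two forming bonds stand at 36% of their change in bond order. The blind forecast that the transition state would be central does not hold: the transition state is early.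

Only the energies remain, and they need their convention stated. What follows is electronic energy with zero-point energy at ωB97M-V/def2-TZVP on geometries from B3LYP-D3(BJ)/def2-SVP in the gas phase, with each barrier counted from the reactant at its lowest located minimum, wherever nothing else is named. How do the two ends of the path compare? The calculation gives a reaction energy of -35.3 kcal/mol at ωB97M-V/def2-TZVP//B3LYP-D3(BJ)/def2-SVP in the gas phase, in electronic energy with zero-point energy, between the reactant and the product, each at its lowest located minimum. And the climb to the saddle point? The path has to pass a 30.5 kcal/mol barrier at ωB97M-V/def2-TZVP//B3LYP-D3(BJ)/def2-SVP in the gas phase, in electronic energy with zero-point energy, above the reactant at its lowest located minimum. The blind forecast of 27.0 kcal/mol for the barrier in electronic energy with zero-point energy above the reactant at its lowest located minimum at ωB97M-V/def2-TZVP//B3LYP-D3(BJ)/def2-SVP in the gas phase turned out 3.5 kcal/mol too low.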